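Question: what does the step `O=[N+]([O-])c1ccc(-[c:3]2[o:8][c:9](=O)[s:6][n:1]2)cc1>>O=[C:9]=[O:8].O=[N+]([O-])c1ccc([C:3]#[N+:1][S-:6])cc1` do to its bonds, and how does it stand within its class?

Answer: the bonds that have to break are C3-O8 and S6-C9, and no bond has to be made between atoms that were apart. As drawn, from left to right, this step is a loss of carbon dioxide from a 1,3,4-oxathiazol-2-one to a nitrile sulfide.

The reactant is one neutral molecule built on a five-membered ring of two carbons, one nitrogen, one oxygen and one sulfur. In that ring, C9 stands between O8 and S6 and carries a carbonyl oxygen outside the ring, while N1 stands between S6 and C3 and is joined to C3 by a double bond as drawn. C3 also carries the aryl group, a benzene ring with a nitro group para to the point of attachment.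

The product side holds two separate molecules, and neither contains the five-membered ring. One is carbon dioxide, made of C9, O8 and the carbonyl oxygen. C9-O8 rises to a double bond. O8 starts as a ring atom with the two neighbours C3 and C9 and ends as a terminal oxygen on C9, and C9 goes from three neighbours to two.

The other molecule is the nitrile sulfide, an open chain that runs from the aryl group through C3 and N1 to S6. C3-N1 rises to a triple bond, which leaves C3 with two neighbours, N1 and the aryl carbon. S6 ends as a terminal atom on N1. As drawn, N1 bears a formal positive charge and S6 a formal negative charge.

Each reaction energy is taken between the separate, relaxed molecules of the two sides; one set of geometries, optimised at B3LYP-D3(BJ)/def2-SVP, serves both levels; the energies are electronic, in the gas phase. For this step the calculation gives a reaction energy of 17.9 kcal/mol at M06-2X/def2-TZVP and of 22.8 kcal/mol at ωB97M-V/def2-TZVP, a shift of +4.9 kcal/mol. In this class, with 261 steps counted, the shift has a median of +4.7 kcal/mol, eight of ten from +4.4 kcal/mol to +5.0 kcal/mol; this step is among those counted and lies inside that span. On a further step of the class, the estimate of the reaction energy at ωB97M-V/def2-TZVP is the value at M06-2X/def2-TZVP plus 4.7 kcal/mol, allowing 0.3 kcal/mol, as far as that span reaches from the median; that margin is on the change of level alone. On this step: 17.9 kcal/mol plus 4.7 kcal/mol gives 22.6 kcal/mol, against 22.8 kcal/mol at ωB97M-V/def2-TZVP; the two values lie 0.2 kcal/mol apart, inside the margin.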